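Start with me at the reactant end of the path, where you have two separate molecules and every bond stands as drawn. Here is the reaction, left side and right side: `CC[C:8]#[N+:3][CH2-:5].CCC[C:1]#[C:9]C>>CCC[C:1]1=[C:9](C)[C:8](CC)=[N:3][CH2:5]1`. As drawn, from left to right, this step is a 1,3-dipolar cycloaddition of a nitrile ylide to an alkyne.

Read the left partner atom by atom. C5 is a methylene end with a formal minus charge, and it is bonded to N3, which carries the formal plus charge. N3 is triply bonded to C8, and C8 bears an ethyl group. Now take the right partner. C1 and C9 are joined by a triple bond; C1 bears a propyl group and C9 a methyl group.

Now look across the arrow. The product holds a five-membered ring with one nitrogen atom in it, one carbon-nitrogen double bond and one carbon-carbon double bond, and the formal charges are gone. Walk round that ring from C5 and you pass C1, C9, C8 and N3 and arrive at C5 again. Two bonds form in this step, C8-C9 and C5-C1, one at each end of the left partner. C9-C1 is triple on the left and double on the right, and so is C8-N3. The ethyl, methyl and propyl groups stay on the atoms that carry them on the left, and C5 keeps its two hydrogens.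

Two conventions come in now. What follows is electronic energy at B3LYP-D3(BJ)/def2-SVP in the gas phase, with each barrier counted from the complex of the two partners, wherever nothing else is named. By bond order is meant the Wiberg bond order in the IAO basis, by charge the IAO charge.

Put your eye on C8 and C9, and on C5 and C1: at 3% of the stretch of the path in which the bonds change, the electronic energy at B3LYP-D3(BJ)/def2-SVP in the gas phase is 11.7 kcal/mol above the complex of the two partners, with C8-C9 at 2.69 Å (bond order 0.06), C5-C1 at 2.83 Å (0.06).

Where on this stretch does the transition state lie? The transition state is reached at 28% of the stretch of the path in which the bonds change.

How high is it? The climb comes out as a 14.9 kcal/mol barrier at B3LYP-D3(BJ)/def2-SVP in the gas phase, in electronic energy, above the complex of the two partners. Beside it stands a 16.0 kcal/mol barrier at ωB97M-V/def2-TZVP//B3LYP-D3(BJ)/def2-SVP in the gas phase, in electronic energy, above the complex of the two partners.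

And would you call this transition state early or late? At the transition state the two forming bonds stand, on average, at 19% of their change in bond order; under 40% counts as early and over 60% as late, so it is early; the per cent of the stretch measures something else, the place on the way.

As for the shape of the profile, the path has a single stage.

Now return to the same atoms, C8 and C9, C5 and C1: at 97% of the stretch of the path in which the bonds change, the electronic energy at B3LYP-D3(BJ)/def2-SVP in the gas phase is 55.0 kcal/mol below the complex of the two partners, with C8-C9 at 1.69 Å (bond order 0.96), C5-C1 at 1.56 Å (0.98). From the point at 97% of that stretch the energy has 27.2 kcal/mol yet to fall to the minimum at the product end of the path. The calculation gives a reaction energy of -82.2 kcal/mol at B3LYP-D3(BJ)/def2-SVP in the gas phase, in electronic energy, between the minima at the two ends of the path.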